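A: In `c1nc2nc([nH]c(N[CH2:5][CH:3]=[C:4](C)C)c-2c1)C.c1ccc2c(C(N(C2=O)[O:9])=O)c1>>N(c1[nH]c(C)nc2nccc1-2)[CH:5][CH:3]=[C:4](C)C.c1ccc2c(C(=O)N(C2=O)[OH:9])c1`, C5 carries H5, a second hydrogen, the amino nitrogen on the ring and C3. C3 is double-bonded to C4, which bears two methyl groups. On the other partner, O9 sits on the imide nitrogen of the phthalimide oxyl.

B: What has to change?

A: The reaction is a hydrogen atom transfer to the phthalimide N-oxyl radical. H5-O9 forms and C5-H5 breaks.

B: What would one expect from these structures?

A: The forecaster reasoned that C5-H5 is unusually weak, with the radical at C5 delocalised through C3 onto C4. It also thought that the lone pair on the adjacent nitrogen should help. The forecaster expected the new H5-O9 bond to be fairly strong. The forecaster argued that charge should flow from C5 to the phthalimide oxyl and lower the barrier. It also reasoned that some binding between the partners should be lost in reaching the transfer geometry.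

B: And the hydrogen in transit?

A: The forecaster judged that a transfer between carbon and oxygen should place it fairly centrally. It also assumed that oxygen-hydrogen bonds are naturally shorter than carbon-hydrogen ones. C5-H5 should be stretched and H5-O9 should be long.

B: What is the geometry of the transfer?

A: The calculation finds lengths of 1.32 Å for H5-O9 and 1.25 Å for C5-H5 at the transition state. The guess of 1.29 Å for H5-O9 came out 0.03 Å too short. The forecast of 1.25 Å for C5-H5 was right to the printed digit.

B: And the bonds beside C5?

A: The carbon frame shows C3-C5 of length 1.50 Å in the path's first minimum, C3-C5 measuring 1.47 Å at the saddle and C3-C5 measuring 1.39 Å at the product end. Next to it stands C4-C3 measuring 1.33 Å at the reactant end, with C4-C3 at 1.34 Å at the saddle and C4-C3 measuring 1.38 Å at the path's end.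

B: How high is the step?

A: On the energetics, values are gas-phase electronic energy, counted from the partners' complex. Behind both energies and geometries stands a neural network potential named OrbMol v2. The potential was trained to match ωB97M-V/def2-TZVPD. A small network trained on similar steps at the potential's target DFT level corrected each electronic energy. The step requires an 18.0 kcal/mol barrier. The blind guess of 9.0 kcal/mol for the barrier lay 9.0 kcal/mol too low. The barrier counts from one conformer and arrangement of the partners, and a lower one may exist.

B: And the energy balance of the step?

A: The computation yields a -7.6 kcal/mol reaction energy, between the path's two minima, the products lying together as one complex. Zero-point energy is missing from the electronic energies, while a hydrogen moves in this step. The drawing leaves out a hydrogen bond from a hydrogen on nitrogen of the substrate that stays on its atom to O9, present at the start and at the transition state.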